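`Fc1c(F)c(F)c([N:6]=[N+:7]=[N-:3])c(F)c1F.FC[C:1]#[CH:4]`

Notes on this step. Bonds to make: N6-C4 and N3-C1, in `Fc1c(F)c(F)c([N:6]=[N+:7]=[N-:3])c(F)c1F.FC[C:1]#[CH:4]>>FC[c:1]1[n:3][n:7][n:6](-c2c(F)c(F)c(F)c(F)c2F)[cH:4]1`. Nothing on the drawing is marked as a bond that breaks outright; both drawn changes are new bonds.

Who is who, read off the labels. The azide is `Fc1c(F)c(F)c([N:6]=[N+:7]=[N-:3])c(F)c1F`: N6 carries the aryl ring, N7 sits in the middle of the chain, and N3 is its terminal nitrogen. The aryl ring has five fluorines, one on every ring carbon except the one bound to N6. The alkyne is `FC[C:1]#[CH:4]`: C1 is the internal alkyne carbon and bears the fluoromethyl group, while C4 is the terminal carbon with its hydrogen. The two ends of the azide chain meet the two alkyne carbons: N6 goes to C4, N3 goes to C1. The drawn product, `FC[c:1]1[n:3][n:7][n:6](-c2c(F)c(F)c(F)c(F)c2F)[cH:4]1`, has a ring of five atoms, three nitrogens and two carbons. Walking round that ring gives N6, N7, N3, C1, C4 and back to N6. The fluoromethyl group stays on C1, the aryl ring stays on N6, and C4 keeps its hydrogen. C4-C1 is the triple bond of the alkyne on the left and a ring bond on the right. N7-N3 is a link of the azide chain on the left and a ring bond on the right.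

The step drawn here, read from left to right, is a 1,3-dipolar cycloaddition of an azide to an alkyne.

Still open for these notes: the height of the barrier, the place of the transition state, and the state of the bond changes there.

Ground rules for the energies: what follows is electronic energy at B3LYP-D3(BJ)/def2-SVP in the gas phase, with each barrier counted from the complex of the two partners, wherever nothing else is named. For the bonds, the bond orders are of Wiberg's kind, in the IAO basis.

The atoms to look at here are N6 and C4, then N3 and C1. At 26% of the stretch of the path in which the bonds change, the electronic energy at B3LYP-D3(BJ)/def2-SVP in the gas phase is 14.9 kcal/mol above the complex of the two partners, with N6-C4 at 2.25 Å (bond order 0.21), N3-C1 at 2.23 Å (0.23).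

Where does the transition state lie? The transition state is reached at 32% of the stretch of the path in which the bonds change.

How high does the energy stand there? The calculation gives a barrier of 15.3 kcal/mol in electronic energy above the complex of the two partners at B3LYP-D3(BJ)/def2-SVP in the gas phase. Beside it stands a barrier of 19.8 kcal/mol in electronic energy above the complex of the two partners at ωB97M-V/def2-TZVP//B3LYP-D3(BJ)/def2-SVP in the gas phase.

How far have the bond changes come at the transition state? Judged by how far the bond changes have come at the transition state, 22% on average (under 40% early, over 60% late), the transition state is early; the per cent of the stretch says where it lies on the way, which is another measure. The path has a single stage.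

Where do N6-C4 and N3-C1 stand past the transition state? At 99% of the stretch of the path in which the bonds change, the electronic energy at B3LYP-D3(BJ)/def2-SVP in the gas phase is 42.8 kcal/mol below the complex of the two partners, with N6-C4 at 1.46 Å (bond order 1.15), N3-C1 at 1.39 Å (1.25).

The point at 99% of that stretch is not the path's end: its energy stands 23.7 kcal/mol above the minimum at the product end of the path. The step has a reaction energy that comes to -66.5 kcal/mol in electronic energy between the minima at the two ends of the path at B3LYP-D3(BJ)/def2-SVP in the gas phase.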